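Which bonds have to be made and broken in `FC(F)[C:2]([C:5]1=[C:8]([CH3:6])CCCC1)=[O:9]>>FC(F)/[C:2](=[C:5]1\CCCC[C:8]1=[CH2:6])[OH:9]`? H6-O9 has to be made, and H6-C6 has to be broken. Now read the two sides, and you see the rest of the change: C6-C8 rises to a double bond, C5-C2 rises to a double bond, C8-C5 drops to a single bond and C2-O9 drops to a single bond. What is the framework? C5 and C8 belong to a ring of six carbons, C6 is the methyl carbon on C8, and C5 carries the carbonyl carbon C2, which also bears the difluoromethyl group. The product has a hydroxyl group on C2 and a methylene end on C8.

The step drawn here, read from left to right, is a [1,5] sigmatropic shift of hydrogen from a methyl group, cis to the carbonyl group, to the oxygen of an enone or enal, giving a dienol.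

You have one set of geometries here: the saddle point and the minima on both sides were optimised at B3LYP-D3(BJ)/def2-SVP, and every other level is a single point on those structures. So what are your open questions? How high is the barrier at each level? What is the reaction energy at each? And how far does each barrier stand from the one at the geometry's own level?

The setting, unless another is named: electronic energy, B3LYP-D3(BJ)/def2-SVP, the gas phase, with a barrier measured from the reactant at its lowest located minimum. How high is the saddle point, then? Keeping the structures of the saddle point and of the minima on both sides as B3LYP-D3(BJ)/def2-SVP gave them, the barrier in electronic energy above the reactant at its lowest located minimum in the gas phase is 30.4 kcal/mol at B3LYP-D3(BJ)/def2-SVP, 34.3 kcal/mol at B3LYP-D3(BJ)/6-31G(d), 31.4 kcal/mol at B3LYP-D3(BJ)/def2-TZVP, 33.6 kcal/mol at M06-2X/6-311+G(d,p), 33.7 kcal/mol at ωB97X-D/6-311+G(d,p) and 32.6 kcal/mol at ωB97X-D/def2-SVP.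

Now the reaction energies, level by level, and you begin at the geometry's own level. There the calculation has a reaction energy that comes to 13.8 kcal/mol between the reactant and the product, each at its lowest located minimum, in electronic energy at B3LYP-D3(BJ)/def2-SVP in the gas phase. The remaining levels come in the same order as the barriers, opening with a reaction energy that comes to 18.0 kcal/mol between the reactant and the product, each at its lowest located minimum, in electronic energy at B3LYP-D3(BJ)/6-31G(d)//B3LYP-D3(BJ)/def2-SVP in the gas phase. Next in the row stands a reaction energy that comes to 11.8 kcal/mol between the reactant and the product, each at its lowest located minimum, in electronic energy at B3LYP-D3(BJ)/def2-TZVP//B3LYP-D3(BJ)/def2-SVP in the gas phase. Then you read a reaction energy that comes to 10.8 kcal/mol between the reactant and the product, each at its lowest located minimum, in electronic energy at M06-2X/6-311+G(d,p)//B3LYP-D3(BJ)/def2-SVP in the gas phase. The row goes on with a reaction energy that comes to 12.5 kcal/mol between the reactant and the product, each at its lowest located minimum, in electronic energy at ωB97X-D/6-311+G(d,p)//B3LYP-D3(BJ)/def2-SVP in the gas phase. It closes with a reaction energy that comes to 14.2 kcal/mol between the reactant and the product, each at its lowest located minimum, in electronic energy at ωB97X-D/def2-SVP//B3LYP-D3(BJ)/def2-SVP in the gas phase.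

What about the shifts of the barrier? Keep the same order. The opening two levels share their functional with the geometry's level and differ from it in basis set. With B3LYP-D3(BJ)/def2-SVP as the reference, B3LYP-D3(BJ)/6-31G(d)//B3LYP-D3(BJ)/def2-SVP gives a barrier, counted from the reactant at its lowest located minimum, that is 3.9 kcal/mol higher, in electronic energy in the gas phase. With B3LYP-D3(BJ)/def2-SVP as the reference, B3LYP-D3(BJ)/def2-TZVP//B3LYP-D3(BJ)/def2-SVP moves the barrier, counted from the reactant at its lowest located minimum, by no more than 1.0 kcal/mol, in electronic energy in the gas phase: the two values count as about the same. The third level differs in functional and in basis set. With B3LYP-D3(BJ)/def2-SVP as the reference, M06-2X/6-311+G(d,p)//B3LYP-D3(BJ)/def2-SVP gives a barrier, counted from the reactant at its lowest located minimum, that is 3.2 kcal/mol higher, in electronic energy in the gas phase. The fourth differs in both as well. With B3LYP-D3(BJ)/def2-SVP as the reference, ωB97X-D/6-311+G(d,p)//B3LYP-D3(BJ)/def2-SVP gives a barrier, counted from the reactant at its lowest located minimum, that is 3.3 kcal/mol higher, in electronic energy in the gas phase. The last level keeps the basis set of the geometry's level and changes the functional. With B3LYP-D3(BJ)/def2-SVP as the reference, ωB97X-D/def2-SVP//B3LYP-D3(BJ)/def2-SVP gives a barrier, counted from the reactant at its lowest located minimum, that is 2.2 kcal/mol higher, in electronic energy in the gas phase.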